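Look at what sits around the boron in this step: `C[B:5](C)[C@H:7]1[CH:9]=[CH:2][CH:8]=[C:4]1c1cccc(F)c1>>C[B:5](C)[C@@:4]1(c2cccc(F)c2)[CH:7]=[CH:9][CH:2]=[CH:8]1`. On the left, B5 carries two methyl groups and is bonded to C7, a ring carbon that also bears one hydrogen. The neighbouring ring atom, C4, bears no hydrogen; it carries a phenyl ring with one fluorine, meta to the point of attachment. What does the ring look like? It has five carbons, in the sequence C7, C9, C2, C8, C4, and it closes from C4 back to C7. C7 is its one saturated carbon, and its two double bonds are C2-C9 and C4-C8, with the single bond C8-C2 between them. Neither molecule carries a formal charge. As drawn, from left to right, this step is a [1,5]-sigmatropic shift of a boryl group around a cyclopentadiene ring. Which bonds have to change? At boron, B5-C7 breaks and B5-C4 forms, in the same step, and the two methyl groups stay on B5. What happens in the ring? C2-C9 drops to a single bond, and C4-C8 drops to a single bond. C7-C9 rises to a double bond, and C8-C2 rises to a double bond. What is new in the product? Its saturated ring carbon is C4, which now has four neighbours: C7, C8, the fluorinated phenyl ring and B5. C7 keeps its hydrogen and bears no boron. Boron has three neighbours on both sides of the arrow: two methyl carbons and one ring carbon.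

On geometries from B3LYP-D3(BJ)/def2-SVP throughout: electronic energies in the gas phase, with barriers from the reactant at its lowest located minimum. This step's barrier reads 9.7 kcal/mol at B3LYP-D3(BJ)/def2-SVP and 7.4 kcal/mol at ωB97M-V/def2-TZVP, a move by -2.3 kcal/mol. The 46 steps of its class computed alike show -1.2 kcal/mol in the median for that change, eight of ten between -2.3 kcal/mol and -0.5 kcal/mol: this step lies at the lower edge of that span. For a next step of this class computed alike: add the class's median to the barrier at B3LYP-D3(BJ)/def2-SVP and allow for 1.1 kcal/mol: in eight of ten or more of these steps the sum lay that near the barrier at ωB97M-V/def2-TZVP. For this step the sum is 8.5 kcal/mol and the barrier at ωB97M-V/def2-TZVP 7.4 kcal/mol: 1.1 kcal/mol apart, within the allowance; taken as it is, the barrier at B3LYP-D3(BJ)/def2-SVP misses that at ωB97M-V/def2-TZVP by 2.3 kcal/mol; this step is itself among the 46 steps counted.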